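How high a barrier stands in front of this one step: `c1[n:3]cc(cc1N(C)C(C1CC1)=O)-c1cc(-c2cccnc2)cs1.[CH3:5][Cl:7]>>c1(c[n+:3]([CH3:5])cc(c1)-c1cc(cs1)-c1cnccc1)N(C(C1CC1)=O)C.[Cl-:7]`?

The step is a displacement of halide from an alkyl halide by a pyridine-type ring nitrogen.

What can the drawing alone tell us? Two bonds change: N3-C5 forms and C5-Cl7 breaks. C5 is the methyl carbon and carries three hydrogens. N3 is a ring nitrogen with a hydrogen-bearing ring carbon on each side; the next ring carbons bear the amide nitrogen on one side and the sulfur-containing five-membered ring on the other. A second ring nitrogen, in the terminal six-membered ring, bears no label and keeps its bonds. In the product N3 carries a formal positive charge and Cl7 is a chloride ion.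

What is open? How long are the two changing bonds at the transition state, and how much of each bond is present there? Does charge shift between the two partners, and in which direction?

For these questions, GFN2-xTB supplied the Wiberg bond orders and the charges. The saddle point shows 1.86 Å for N3-C5 and 2.36 Å for C5-Cl7 in the transition structure. The same structure has an N3-C5 bond order of 0.45 and a C5-Cl7 bond order of 0.47.

What are these lengths to be measured against? The reactant has C5-Cl7 at 1.79 Å at the reactant end of the path. The product has N3-C5 of length 1.47 Å at the product end of the path.

Which partner gives up charge? As computed, the substrate has given up charge at the saddle point, and the chloromethane has taken up charge at the saddle point.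

That leaves the opening question. The source of the coordinates and energies is a neural network potential, OrbMol v2. For the energy, gas-phase free energy (1 atm, 298 K, Grimme's treatment of low modes) is meant, measured from the separate molecules, unless noted. The calculation gives this step a 45.0 kcal/mol barrier. The path was followed from one initial conformer. The potential imitates ωB97M-V/def2-TZVPD.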